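`O=[C:9]1[CH2:4][CH2:1][C@@H:7]1O`

How high is the barrier for splitting this four-membered ring into two small molecules, and how much does that barrier depend on the kind of calculation?

Start from the drawing, where a carbonyl group sits on C9 and a hydroxyl group on its ring neighbour C7: `O=[C:9]1[CH2:4][CH2:1][C@@H:7]1O>>O=[C:9]=[CH2:4].O[CH:7]=[CH2:1]`. This step is classed by the bonds that change in it: two carbon-carbon bonds break and two carbon-carbon single bonds become double bonds; the other members are steps that start from one molecule, taken from two public data sets and computed anew, that share this pattern. The class takes in which changing bonds share an atom and leaves out all else in a structure; in size the members go up to 10 non-hydrogen atoms.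

The reactant, `O=[C:9]1[CH2:4][CH2:1][C@@H:7]1O`, is a cyclobutanone, a four-membered carbon ring made of C9, C4, C1 and C7. C4 and C1 are methylene carbons bonded to each other, with C4 next to the carbonyl carbon and C1 next to C7. C7 also carries one hydrogen and is the one stereocentre of the molecule. The step takes the ring apart across two opposite sides. C7-C9 breaks, parting the carbonyl carbon from the carbon with the hydroxyl group, and C1-C4 breaks, parting the two methylene carbons. C4-C9 rises to a double bond, and this gives a ketene, `[CH2:4]=[C:9]=O`, with C9 now bearing two double bonds. C7-C1 rises to a double bond, and this gives an enol, `[CH2:1]=[CH:7]O`, in which C7 is no longer a stereocentre.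

On geometries from B3LYP-D3(BJ)/def2-SVP throughout: electronic energies in the gas phase, with barriers from the minimum at the reactant end of the path. The barrier of this step: 47.2 kcal/mol at B3LYP-D3(BJ)/def2-SVP; 52.1 kcal/mol at ωB97M-V/def2-TZVP; the move, +4.9 kcal/mol. The class's own record, 67 steps computed alike: a median move of +4.6 kcal/mol, eight of ten from +2.3 kcal/mol to +6.7 kcal/mol: this step lies inside that span. Add the class's median to a barrier at B3LYP-D3(BJ)/def2-SVP: in eight of ten or more of these steps the sum lay within 2.3 kcal/mol of the barrier at ωB97M-V/def2-TZVP; on a next step of the class allow for as much. With nothing added this step's barriers at B3LYP-D3(BJ)/def2-SVP and at ωB97M-V/def2-TZVP lie 4.9 kcal/mol apart; adding the median gives 51.8 kcal/mol and leaves 0.3 kcal/mol: within the allowance. This step is one of the 67 steps counted.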